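`COC(=O)C[C@:11]12[N:3]=[N:2][C@H:4]([N:1]=[N:9]1)[C:7](C)=[CH:8]2`

The carbon C11 carries a methylene group, and that methylene leads to a methyl ester. The other bridgehead, C4, carries only a hydrogen. Three bridges of two atoms each join these two carbons: N2 and N3, N1 and N9, C7 and C8. Each bridge is drawn as a double bond. Next to C4, the carbon C7 bears a methyl group; next to C11, the carbon C8 bears a hydrogen.

The step as drawn is `COC(=O)C[C@:11]12[N:3]=[N:2][C@H:4]([N:1]=[N:9]1)[C:7](C)=[CH:8]2>>COC(=O)C[c:11]1[n:3][n:2][cH:4][c:7](C)[cH:8]1.[N:1]#[N:9]`. Two bonds break, C11-N9 and N1-C4, and N1 and N9 leave as dinitrogen. The six atoms that stay behind, C11, N3, N2, C4, C7 and C8, make up a six-membered ring, with the ester side chain on C11 and the methyl group on C7.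

The step drawn here, read from left to right, is a retro-Diels-Alder loss of dinitrogen from the bicyclic adduct of an azine and an alkyne.

How high is the saddle point of this step? The saddle point and the minima on both sides were optimised at B3LYP-D3(BJ)/def2-SVP, and every other level here is a single point on those structures. The level is B3LYP-D3(BJ)/def2-SVP in the gas phase, the energies are given in electronic energy and a barrier is counted from the reactant at its lowest located minimum, unless something else is named. On that footing the calculation finds a barrier of 1.0 kcal/mol in electronic energy above the reactant at its lowest located minimum at B3LYP-D3(BJ)/def2-SVP in the gas phase.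

What do the single points say about the same saddle point? The opening one carries a barrier of 1.0 kcal/mol in electronic energy above the reactant at its lowest located minimum at B3LYP/def2-SVP//B3LYP-D3(BJ)/def2-SVP in the gas phase. The next one brings a barrier of 2.3 kcal/mol in electronic energy above the reactant at its lowest located minimum at PBE0-D3(BJ)/def2-SVP//B3LYP-D3(BJ)/def2-SVP in the gas phase. Keeping that name and taking the other basis set gives a barrier of 2.0 kcal/mol in electronic energy above the reactant at its lowest located minimum at PBE0-D3(BJ)/def2-TZVP//B3LYP-D3(BJ)/def2-SVP in the gas phase. The remaining single point yields a barrier of 2.1 kcal/mol in electronic energy above the reactant at its lowest located minimum at ωB97X-D/6-311+G(d,p)//B3LYP-D3(BJ)/def2-SVP in the gas phase.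

How much energy separates the two sides of the step? The geometry's own level carries a -59.5 kcal/mol reaction energy in electronic energy between the separate, relaxed molecules of the two sides at B3LYP-D3(BJ)/def2-SVP in the gas phase. The single points bring a -65.0 kcal/mol reaction energy in electronic energy between the separate, relaxed molecules of the two sides at B3LYP/def2-SVP//B3LYP-D3(BJ)/def2-SVP in the gas phase and a -52.1 kcal/mol reaction energy in electronic energy between the separate, relaxed molecules of the two sides at PBE0-D3(BJ)/def2-SVP//B3LYP-D3(BJ)/def2-SVP in the gas phase. Then come a -54.5 kcal/mol reaction energy in electronic energy between the separate, relaxed molecules of the two sides at PBE0-D3(BJ)/def2-TZVP//B3LYP-D3(BJ)/def2-SVP in the gas phase and a -61.4 kcal/mol reaction energy in electronic energy between the separate, relaxed molecules of the two sides at ωB97X-D/6-311+G(d,p)//B3LYP-D3(BJ)/def2-SVP in the gas phase.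

How far does each barrier stand from the one at the geometry's own level? The dispersion term comes up for the opening pair: at B3LYP-D3(BJ)/def2-SVP, in electronic energy, the D3(BJ) dispersion term moves the barrier, counted from the reactant at its lowest located minimum, by 0.0 kcal/mol: the two values count as about the same. For the next level, in electronic energy in the gas phase, the change from B3LYP-D3(BJ)/def2-SVP to PBE0-D3(BJ)/def2-SVP//B3LYP-D3(BJ)/def2-SVP raises the barrier, counted from the reactant at its lowest located minimum, by 1.3 kcal/mol. With the other basis set, in electronic energy in the gas phase, the change from B3LYP-D3(BJ)/def2-SVP to PBE0-D3(BJ)/def2-TZVP//B3LYP-D3(BJ)/def2-SVP moves the barrier, counted from the reactant at its lowest located minimum, by 1.0 kcal/mol: the two values count as about the same. And for the remaining level, in electronic energy in the gas phase, the change from B3LYP-D3(BJ)/def2-SVP to ωB97X-D/6-311+G(d,p)//B3LYP-D3(BJ)/def2-SVP raises the barrier, counted from the reactant at its lowest located minimum, by 1.1 kcal/mol.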